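Which bonds change in `CC[N:3]=[N+:5]=[N-:4].C1COC([C:9]#[N:6])O1>>CC[n:3]1[n:5][n:4][n:6][c:9]1C1OCCO1`, and how high is the barrier of this step?

Two bonds have to be made, N3-C9 and N4-N6. As drawn, from left to right, this step is a 1,3-dipolar cycloaddition of an organic azide to a cyano group. The azide, `CC[N:3]=[N+:5]=[N-:4]`, is ethyl azide, a chain of three nitrogens. N3 carries the ethyl group and a double bond to N5. N5 carries the formal positive charge and a second double bond, to N4. N4 is the end of the chain and carries the formal negative charge. The other molecule, `[N:6]#[C:9]C1OCCO1`, is a dioxolane, a five-membered ring of three carbons and two oxygens. The ring carbon between the two oxygens bears the cyano group, whose carbon is C9 and whose nitrogen is N6, joined by a triple bond. The new bond N3-C9 joins the ethyl-bearing nitrogen to the cyano carbon, and the new bond N4-N6 joins the end of the azide chain to the cyano nitrogen. What is new in `CC[n:3]1[n:5][n:4][n:6][c:9]1C1OCCO1` is a tetrazole, a five-membered ring of four nitrogens and one carbon, in which N3 bears the ethyl group and C9 bears the dioxolane ring. N3-N5, N5-N4 and C9-N6 are now bonds of that ring, and the formal charges are gone.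

In the steps of this class two molecules meet at the saddle point; either barrier is a height above the separated molecules; energies, harmonic frequencies and geometries are from B3LYP-D3(BJ)/def2-SVP, each gas ideal, 1 atm, 298.15 K. Zero-point energy, thermal enthalpy and entropy all change on the way up; the first two changes, and minus the temperature times the third, make the electronic barrier a free energy of activation. On this step a correction of +13.9 kcal/mol links the electronic barrier, 14.8 kcal/mol, to the barrier in free energy, 28.7 kcal/mol. Taken alone the entropy term amounts to +13.5 kcal/mol; joining two freely moving molecules into one unit at the saddle point trades translation and rotation for vibration. Four in five of 31 counted steps of the class show a correction from +12.8 kcal/mol to +14.3 kcal/mol, median +13.6 kcal/mol; this step's correction lies inside that range. The class's lesson for a further step: electronic barrier plus 13.6 kcal/mol for the barrier in free energy; a margin of 0.8 kcal/mol covered at least four in five counted steps. Here: 14.8 kcal/mol plus 13.6 kcal/mol makes 28.4 kcal/mol, against 28.7 kcal/mol computed: 0.3 kcal/mol apart, inside the margin.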